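`CCC[C:9]1([C:2](=O)[N:4]=[N+:6]=[N-:8])CC1`

Let us start at the board with what is drawn. The carbonyl carbon C2 carries an azide chain, running N4, N6, N8, and on its other side it is bonded to C9. C9 is a ring atom of a cyclopropane, and it also bears a propyl chain. The whole change we write as `CCC[C:9]1([C:2](=O)[N:4]=[N+:6]=[N-:8])CC1>>CCC[C:9]1([N:4]=[C:2]=O)CC1.[N:6]#[N:8]`. The step drawn here, read from left to right, is a Curtius rearrangement.

Reading across the arrow, the C9-C2 bond breaks and the C9-N4 bond forms. The N4-N6 bond breaks as well, N6 and N8 leave as dinitrogen, and C2-N4 rises to a double bond.

Now picture a forecaster with only this drawing in hand. The forecaster reasoned that a tertiary ring carbon should migrate readily. It reasoned, mistakenly, that the ring should stabilise developing positive character at the migrating atom; a cyclopropane stabilises such charge on a carbon attached to the ring, not on a ring carbon like C9. The forecaster argued that dinitrogen should be a good fragment to lose. It expected the barrier to sit below that of a simple primary alkyl migrating group. The forecaster thought that the new nitrogen-nitrogen triple bond and the isocyanate should outweigh the lost carbon-carbon bond and the azide conjugation.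

To put energies on the board we need a convention: barriers are counted from the reactant at its lowest located minimum; unless something else is named they are given in electronic energy, in the gas phase, at ωB97M-V/def2-TZVP//B3LYP-D3(BJ)/def2-SVP. The height of the climb comes next. The calculation arrives at a 30.7 kcal/mol barrier in electronic energy above the reactant at its lowest located minimum at ωB97M-V/def2-TZVP//B3LYP-D3(BJ)/def2-SVP in the gas phase. The blind forecast of 26.0 kcal/mol for the barrier in electronic energy above the reactant at its lowest located minimum at ωB97M-V/def2-TZVP//B3LYP-D3(BJ)/def2-SVP in the gas phase was 4.7 kcal/mol too low.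

We can also ask where the count begins. The path has a minimum of its own at its reactant end, and that offers a second starting point. From there we read a 30.7 kcal/mol barrier in electronic energy above the minimum at the reactant end of the path at ωB97M-V/def2-TZVP//B3LYP-D3(BJ)/def2-SVP in the gas phase.

Next we leave every geometry alone and swap only the method for the energy. The barrier in electronic energy above the reactant at its lowest located minimum in the gas phase, always with the saddle point and the minima on both sides as optimised at B3LYP-D3(BJ)/def2-SVP, comes to 39.2 kcal/mol at B3LYP-D3(BJ)/def2-SVP, 33.5 kcal/mol at M06-2X/6-311+G(d,p), 35.1 kcal/mol at M06-2X/def2-TZVP, 34.5 kcal/mol at ωB97X-D/6-311+G(d,p) and 30.7 kcal/mol at ωB97M-V/def2-TZVP. Now we take the shifts one at a time. In electronic energy in the gas phase, the change from B3LYP-D3(BJ)/def2-SVP to M06-2X/6-311+G(d,p)//B3LYP-D3(BJ)/def2-SVP lowers the barrier, counted from the reactant at its lowest located minimum, by 5.7 kcal/mol. Our next line on the board: in electronic energy in the gas phase, the change from B3LYP-D3(BJ)/def2-SVP to M06-2X/def2-TZVP//B3LYP-D3(BJ)/def2-SVP lowers the barrier, counted from the reactant at its lowest located minimum, by 4.1 kcal/mol. And our third: in electronic energy in the gas phase, the change from B3LYP-D3(BJ)/def2-SVP to ωB97X-D/6-311+G(d,p)//B3LYP-D3(BJ)/def2-SVP lowers the barrier, counted from the reactant at its lowest located minimum, by 4.7 kcal/mol.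

Where does the step lead? It ends in `CCCC1(N=C=O)CC1` and `N#N`. The path closes with a -52.1 kcal/mol reaction energy in electronic energy between the minima at the two ends of the path at ωB97M-V/def2-TZVP//B3LYP-D3(BJ)/def2-SVP in the gas phase. Beside it stands a -44.1 kcal/mol reaction energy in electronic energy between the minima at the two ends of the path at B3LYP-D3(BJ)/def2-SVP in the gas phase. Then comes a -50.4 kcal/mol reaction energy in electronic energy between the separate, relaxed molecules of the two sides at ωB97M-V/def2-TZVP//B3LYP-D3(BJ)/def2-SVP in the gas phase. The blind forecast of -40.0 kcal/mol for the reaction energy in electronic energy between the separate, relaxed molecules of the two sides at ωB97M-V/def2-TZVP//B3LYP-D3(BJ)/def2-SVP in the gas phase was 10.4 kcal/mol too high.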